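Look at the reaction as drawn, and at the groups on and beside the atoms that react: `CC(C)[C:5]([C:2](C)=[O:7])=[C:10]=[O:3].FC(F)(F)[CH:9]=[O:6]>>CC(C)[C:5]1=[C:2](C)[O:7][C@@H:9](C(F)(F)F)[O:6][C:10]1=[O:3]`.

As drawn, from left to right, this step is a [4+2] cycloaddition of an alpha-oxoketene with a carbonyl compound to a 1,3-dioxin-4-one.

Start with the left-hand molecule. What do you find at C10? It is the ketene carbon, double-bonded to O3 and to C5. Beside it, C5 carries an isopropyl group and an acetyl group, whose carbonyl is C2 and O7, with a methyl group on C2. The partner is trifluoroacetaldehyde: C9 bears a hydrogen and the trifluoromethyl group, and it is double-bonded to O6.

And the right-hand molecule? It is a single ring of six atoms: C5, C2, O7, C9, O6 and C10. Which bonds are new in it? You count two: O7-C9 forms, and C10-O6 forms. Which bonds change on the way? O7-C2 drops to a single bond, C5-C10 drops to a single bond, and C9-O6 drops to a single bond, while C2-C5 rises to a double bond. What has C9 become? It holds both O6 and O7, an acetal carbon, and it is a stereocentre, with one configuration written in the drawing. C10 is now the carbonyl carbon of a cyclic ester, with O6 as its ring oxygen.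

Energies, geometries and harmonic frequencies alike come from B3LYP-D3(BJ)/def2-SVP, gas phase; the class is one in which two molecules become one; both reaction energies are differences between the separate, relaxed molecules of the two sides, product side less reactant side; each species counts as an ideal gas at 1 atm, 298.15 K.

A correction of +20.0 kcal/mol leads from this step's reaction energy of -35.4 kcal/mol in electronic energy to -15.4 kcal/mol in free energy.

Two molecules end as one, so free motion has turned into vibration: the entropy term alone comes to +16.4 kcal/mol; the rest of the correction, +3.6 kcal/mol, is zero-point energy and thermal enthalpy.

Leaving the class aside and counting all 22,021 computed steps in which two molecules become one, none larger than 28 non-hydrogen atoms, the middle one of the corrections is +18.1 kcal/mol; four in five stay between +16.1 kcal/mol and +19.7 kcal/mol; for a step whose class is not counted, that gives: electronic reaction energy plus 18.1 kcal/mol, margin 2.0 kcal/mol. That margin comes from the classes counted, most of them cycloadditions, and does not hold for every class: many steps that join two molecules add only about 15 kcal/mol.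

Among 473 counted steps of this class the median correction is +19.7 kcal/mol; +18.8 kcal/mol to +20.5 kcal/mol holds four in five; the step told here stands inside that range.

To estimate the reaction energy in free energy of a further step of this class, add 19.7 kcal/mol to its electronic reaction energy and allow 0.9 kcal/mol, that range's farthest reach from its median; both margins are on the correction between the two kinds of energy, neither on the level's own error.

For this step the coarser estimate is -17.3 kcal/mol, the computed value -15.4 kcal/mol: 1.9 kcal/mol away, inside the coarser rule's margin of 2.0 kcal/mol.

The class's rule yields -35.4 kcal/mol plus 19.7 kcal/mol, that is -15.7 kcal/mol, and leaves 0.3 kcal/mol to the computed -15.4 kcal/mol: inside the class's margin of 0.9 kcal/mol; here the class's rule comes nearer.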